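Reading `O=[C:5]=[C:3](Cl)Cl.CC[C:6]#[C:2]CC(C)C>>CC[C:6]1=[C:2](CC(C)C)[C:3](Cl)(Cl)[C:5]1=O` from left to right, the bonds to make are C3-C2 and C5-C6. No drawn bond breaks outright. C3-C5, the carbon-carbon double bond of the ketene, drops to a single bond, and C6-C2, drawn triple on the left, is drawn double on the right. C3 keeps both its chlorines, C5 keeps its oxygen, C6 carries the ethyl group and C2 the isobutyl group. The product `CCC1=C(CC(C)C)C(Cl)(Cl)C1=O` carries a four-membered ring.

The step drawn here, read from left to right, is a [2+2] cycloaddition of a ketene with an alkyne to a cyclobutenone.

A chemist planning this reaction wants one number for it, and a calculation hands over several for the same saddle point. How high is the barrier? Which kind of energy is being quoted, with which method, in which medium? How far does the figure move when one of these choices changes?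

Unless something else is named, barriers are counted from the complex of the two partners and given in electronic energy, in the gas phase, at ωB97M-V/def2-TZVP//B3LYP-D3(BJ)/def2-SVP. For this pair of partners, the calculation finds a barrier of 14.5 kcal/mol in electronic energy above the complex of the two partners at ωB97M-V/def2-TZVP//B3LYP-D3(BJ)/def2-SVP in the gas phase.

Now leave the structures alone and change the kind of energy. First on that ladder comes a barrier of 14.2 kcal/mol in electronic energy with zero-point energy above the complex of the two partners at ωB97M-V/def2-TZVP//B3LYP-D3(BJ)/def2-SVP in the gas phase. The next rung is a barrier of 13.2 kcal/mol in enthalpy above the complex of the two partners at ωB97M-V/def2-TZVP//B3LYP-D3(BJ)/def2-SVP in the gas phase. The figure that ties a barrier to a rate is the gap between the saddle point and the starting minimum with thermal motion counted in. For this saddle point the calculation arrives at a barrier of 17.4 kcal/mol in free energy (harmonic, 1 atm) above the complex of the two partners at ωB97M-V/def2-TZVP//B3LYP-D3(BJ)/def2-SVP in the gas phase. Handling the low modes by another recipe gives a barrier of 15.9 kcal/mol in free energy (low modes after Grimme, 1 atm) above the complex of the two partners at ωB97M-V/def2-TZVP//B3LYP-D3(BJ)/def2-SVP in the gas phase. The standard state is the final switch: the harmonic recipe brings a barrier of 17.4 kcal/mol in free energy (harmonic, 1 M) above the complex of the two partners at ωB97M-V/def2-TZVP//B3LYP-D3(BJ)/def2-SVP in the gas phase, and the low-mode recipe brings a barrier of 15.9 kcal/mol in free energy (low modes after Grimme, 1 M) above the complex of the two partners at ωB97M-V/def2-TZVP//B3LYP-D3(BJ)/def2-SVP in the gas phase.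

Next, keep the geometries and swap the method. One set of structures, the saddle point and the minima on both sides as optimised at B3LYP-D3(BJ)/def2-SVP, gives a barrier in electronic energy above the complex of the two partners in the gas phase of 11.5 kcal/mol at B3LYP-D3(BJ)/def2-SVP, 11.8 kcal/mol at B3LYP-D3(BJ)/def2-TZVP, 12.3 kcal/mol at M06-2X/6-31G(d), 13.8 kcal/mol at ωB97X-D/def2-SVP and 14.5 kcal/mol at ωB97M-V/def2-TZVP. Each of the other methods can then be held against the one that made the geometries. First, set against B3LYP-D3(BJ)/def2-SVP, B3LYP-D3(BJ)/def2-TZVP//B3LYP-D3(BJ)/def2-SVP moves the barrier, counted from the complex of the two partners, by 0.3 kcal/mol: the two values count as about the same; both barriers are in electronic energy in the gas phase. Next, set against B3LYP-D3(BJ)/def2-SVP, M06-2X/6-31G(d)//B3LYP-D3(BJ)/def2-SVP moves the barrier, counted from the complex of the two partners, by 0.8 kcal/mol: the two values count as about the same; both barriers are in electronic energy in the gas phase. Then, set against B3LYP-D3(BJ)/def2-SVP, ωB97X-D/def2-SVP//B3LYP-D3(BJ)/def2-SVP raises the barrier, counted from the complex of the two partners, by 2.3 kcal/mol; both barriers are in electronic energy in the gas phase.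

The solvent comes last, with two solvents and two continuum models for each. The barrier, counted from the complex of the two partners, falls by 2.0 kcal/mol on the way from the gas phase into a conductor-like polarizable continuum model of toluene, at B3LYP-D3(BJ)/def2-SVP, in electronic energy. With the other model for that solvent, the barrier, counted from the complex of the two partners, falls by 2.3 kcal/mol on the way from the gas phase into the SMD (solvation model based on density) continuum model of toluene, at B3LYP-D3(BJ)/def2-SVP, in electronic energy. For the second solvent, the barrier, counted from the complex of the two partners, falls by 4.0 kcal/mol on the way from the gas phase into a conductor-like polarizable continuum model of acetonitrile, at B3LYP-D3(BJ)/def2-SVP, in electronic energy. Its other model tells us that the barrier, counted from the complex of the two partners, falls by 4.2 kcal/mol on the way from the gas phase into the SMD (solvation model based on density) continuum model of acetonitrile, at B3LYP-D3(BJ)/def2-SVP, in electronic energy.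

Where does the step lead? The path shows a -52.2 kcal/mol reaction energy in electronic energy between the minima at the two ends of the path at B3LYP-D3(BJ)/def2-SVP in the gas phase. The step has a -52.4 kcal/mol reaction energy in electronic energy between the minima at the two ends of the path at ωB97M-V/def2-TZVP//B3LYP-D3(BJ)/def2-SVP in the gas phase.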